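Structures as drawn: `[N:7]1(CCN([C@H]2C[C@@H](c3cc(ccc23)Cl)c2ccc(cc2)F)CC1(C)C)C.[Br:4][CH2:6]c1ccc(F)cc1>>CC1(C)CN([C@H]2C[C@H](c3ccc(F)cc3)c3cc(Cl)ccc32)CC[N@@+:7]1(C)[CH2:6]c1ccc(F)cc1.[Br-:4]`. N7 is the ring nitrogen of the substrate that carries a methyl group; its other two neighbours are a ring methylene and a ring carbon bearing two methyl groups. The second ring nitrogen carries the fused bicyclic group with the chlorine and the fluorophenyl ring, and it is not a reacting atom. C6, in the fluorobenzyl bromide, is a methylene carrying Br4 and a fluorophenyl ring.

Reading across the arrow, N7-C6 forms and C6-Br4 breaks, in the same step. In the product N7 carries four carbon substituents and a positive formal charge, and Br4 is a bromide anion. As drawn, the step is an SN2 attack on an alkyl halide by a tertiary amine.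

Open for me: how long are the two bonds at the saddle point, and how high does the barrier lie?

Lengths come up next. The reactant side has C6-Br4 of length 1.97 Å in the path's first minimum, and the product side has an N7-C6 separation of 1.55 Å at the product end. The saddle point has lengths of 2.04 Å for N7-C6 and 2.63 Å for C6-Br4 at the saddle.

Now how much bond each one holds there, with a note for later use: the charges and the Wiberg bond orders were taken from GFN2-xTB. The computed saddle point shows a bond order of 0.34 for N7-C6 at the saddle point and a bond order of 0.43 for C6-Br4.

Which way does charge go between the two partners? The substrate has given up charge at the transition state, and the fluorobenzyl bromide has taken up charge at the saddle point.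

And the height of the step? The neural network potential OrbMol v2 yielded energies and structures. The zero is the partners' complex, in gas-phase electronic energy, save where noted. For this step the calculation arrives at a barrier that comes to 26.4 kcal/mol. A single starting conformer underlies the barrier. The potential approximates ωB97M-V in def2-TZVPD.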